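`C[CH:8]1C[C:7]1(N)[CH2:4][C:2](=O)O`

Two bonds have to break here, C7-C8 and C4-C2, and one new bond, C8-C2, has to form, while C7-C4 rises to a double bond. The starting material `C[CH:8]1C[C:7]1(N)[CH2:4][C:2](=O)O` carries a three-membered ring in which C7 and C8 are neighbours. C7 also holds the amino group and the methylene C4, and C4 holds the acid carbon C2. In the product `C[CH:8](C[C:7](N)=[CH2:4])[C:2](=O)O` the small ring is gone. The acid group now stands on C8, next to the methyl group, and C4 has become the end of a double bond to C7. So the acid carbon leaves C4 and arrives at C8, across C7, in the same step that opens the ring. At the saddle point the reacting atoms C2, C4, C7 and C8 form a ring of four atoms.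

For someone planning a route, the question is how high the climb to that saddle point is. A second question comes with it: by how much does the answer differ when the energy is taken at another level? Before any energy, the convention: the level is B3LYP-D3(BJ)/def2-SVP in the gas phase and the energies are given in electronic energy, unless something else is named; a barrier is counted from the minimum at the reactant end of the path.

The saddle point and the minima on both sides of it were optimised at that level, and the other two levels are single points on those structures. Taking away the dispersion term comes as the nearest change of name: set against B3LYP-D3(BJ)/def2-SVP, B3LYP/def2-SVP//B3LYP-D3(BJ)/def2-SVP raises the barrier, counted from the minimum at the reactant end of the path, by 2.0 kcal/mol, both in electronic energy in the gas phase. Next comes the level whose name shares nothing with the starting one: set against B3LYP-D3(BJ)/def2-SVP, ωB97M-V/def2-TZVP//B3LYP-D3(BJ)/def2-SVP raises the barrier, counted from the minimum at the reactant end of the path, by 1.7 kcal/mol, both in electronic energy in the gas phase.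

Now the heights themselves, in the same order. For this migration of the acid carbon, keeping the structures of the saddle point and of the minima on both sides as B3LYP-D3(BJ)/def2-SVP gave them, the barrier in electronic energy above the minimum at the reactant end of the path in the gas phase is 50.6 kcal/mol at B3LYP-D3(BJ)/def2-SVP, 52.6 kcal/mol at B3LYP/def2-SVP and 52.3 kcal/mol at ωB97M-V/def2-TZVP.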